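`C[N+:4]([C-:2](C1CC1)[CH:1]=[CH2:9])=[CH2:8]`

Which bonds have to be made and broken among C1, C2, N4, C8 and C9 in `C[N+:4]([C-:2](C1CC1)[CH:1]=[CH2:9])=[CH2:8]>>C[N:4]1[C:2](C2CC2)=[CH:1][CH2:9][CH2:8]1`?

As drawn, from left to right, this step is a 1,5-electrocyclisation of a C-vinyl azomethine ylide.

What does the reactant look like along these atoms? It is an open chain of five atoms, running C9, C1, C2, N4, C8. C9 is a methylene end, doubly bonded to C1. C1 carries one hydrogen and is singly bonded to C2. C2 carries the formal negative charge and is bonded to N4, which carries the formal positive charge. N4 is doubly bonded to C8, the second methylene end. Three atoms, C1, C2 and N4, stand between the two ends.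

What else sits at the reacting atoms? C2 bears a cyclopropyl group, and N4 bears a methyl group. Both groups appear on the two sides of the drawn reaction with their connections unchanged. C8 and C9 each carry two hydrogens, and they keep them.

Which bonds change? The two methylene ends join: C8-C9 forms, and it is the one new bond of the step. Every connection of the reactant stays in place as drawn, so the other changes are changes of bond order. C1-C9 drops to a single bond. N4-C8 drops to a single bond. C2-C1 rises to a double bond.

What is new in the product? `C[N:4]1[CH2:8][CH2:9][CH:1]=[C:2]1C1CC1` is a neutral five-membered ring closed through N4, C2, C1, C9 and C8, and C2 now bears a ring double bond beside its cyclopropyl group.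

The geometries come from B3LYP-D3(BJ)/def2-SVP; the barriers, electronic energies in the gas phase, count from the reactant at its lowest located minimum.

From B3LYP/def2-SVP to B3LYP-D3(BJ)/def2-SVP this step's barrier goes from 12.8 kcal/mol to 12.7 kcal/mol: by -0.1 kcal/mol.

For that change the class's median is -0.5 kcal/mol over 49 steps computed alike; eight of ten lie between -1.0 kcal/mol and +0.1 kcal/mol; this step lies inside that span.

Between B3LYP/def2-SVP and B3LYP-D3(BJ)/def2-SVP the class's median move is small, -0.5 kcal/mol: on a next step of this class computed alike it is the allowance that counts: 0.6 kcal/mol around the barrier at B3LYP/def2-SVP with the median added, as in eight of ten or more of these steps.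

This step's own sum, 12.3 kcal/mol, misses its barrier at B3LYP-D3(BJ)/def2-SVP by 0.4 kcal/mol: within the allowance; with nothing added the two barriers lie 0.1 kcal/mol apart; this step is itself among the 49 steps counted.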